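`C[C:1](/[C:9](N)=[N:6]/N)=[CH:2]\N`

Student: What does it do to the barrier of this ring closure when the methyl group on C2 is replaced by an amino group?

Let us begin with what the drawings show. The amino member is `C[C:1](/[C:9](N)=[N:6]/N)=[CH:2]\N`, the methyl member `C/[CH:2]=[C:1](C)/[C:9](N)=[N:6]/N`. In both, a chain runs from C2 through C1 and C9 to N6. C1 bears a methyl group, C9 an amino group, and N6 carries a further amino group. The new bond C2-N6 forms, and a ring of four atoms closes, as in `C[C:1]1=[C:9](N)[N:6](N)[CH:2]1N`. C1-C2 drops to a single bond, C9-C1 rises to a double bond, and C9-N6 drops to a single bond. The group that varies sits on C2, an atom that receives the new bond.

What would one say from the structures alone? A forecaster reasoned that the methyl group would leave the barrier close to that of an unsubstituted chain. The forecaster argued that the lone pair of the amino nitrogen would push through the chain toward N6 and would stabilise the open reactant. It reasoned that this stabilisation would be given up as C2 turns tetrahedral. The forecaster thought that a C2 loaded with donated density would be a poorer partner for the lone pair of N6. The forecaster expected the methyl member to close with the lower barrier, and it expected the amino member to carry an added penalty.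

A word on conventions: barriers are counted from the minimum at the reactant end of the path; unless something else is named they are given in electronic energy, in the gas phase, at ωB97M-V/def2-TZVP//B3LYP-D3(BJ)/def2-SVP. On the question of which member closes over which barrier, the blind forecast that the methyl member would have the lower barrier does not hold: the barrier in electronic energy above the minimum at the reactant end of the path at ωB97M-V/def2-TZVP//B3LYP-D3(BJ)/def2-SVP in the gas phase for the amino member, 34.4 kcal/mol, is lower than that for the methyl member, 42.3 kcal/mol. Set side by side, the barrier in electronic energy above the minimum at the reactant end of the path at ωB97M-V/def2-TZVP//B3LYP-D3(BJ)/def2-SVP in the gas phase of the amino member lies 7.9 kcal/mol below that of the methyl member. The blind forecast of 3.0 kcal/mol for the gap by which the methyl member would lie below the other, both barriers taken in electronic energy above the minimum at the reactant end of the path at ωB97M-V/def2-TZVP//B3LYP-D3(BJ)/def2-SVP in the gas phase, came out 10.9 kcal/mol too large.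

Now look at the two saddle points; here the bond orders are of Wiberg's kind, in the IAO basis, at B3LYP-D3(BJ)/def2-SVP. The bond to ask about is C2-N6, which ends on the carbon that was changed. The calculation finds that the two members are about the same in the C2-N6 distance and the share of its change in bond order that C2-N6 has made, all at the transition state. As for the place on the path, the transition state is central in both members. Where does the step end? At the product side, the reaction energy in electronic energy between the minima at the two ends of the path at ωB97M-V/def2-TZVP//B3LYP-D3(BJ)/def2-SVP in the gas phase for the methyl member, 19.9 kcal/mol, and that for the amino member, 20.9 kcal/mol, are about the same.

The geometries have an energy of their own as well. There the amino member has a 33.7 kcal/mol barrier in electronic energy above the minimum at the reactant end of the path at B3LYP-D3(BJ)/def2-SVP in the gas phase for the amino member. The methyl member shows a 40.6 kcal/mol barrier in electronic energy above the minimum at the reactant end of the path at B3LYP-D3(BJ)/def2-SVP in the gas phase for the methyl member.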